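`C/[C:1]([CH3:9])=[CH:6]/[CH-:2][N+:10]#[C:8]C(F)(F)F`

H9-C9 has to break and H9-C8 has to form in the step `C/[C:1]([CH3:9])=[CH:6]/[CH-:2][N+:10]#[C:8]C(F)(F)F>>C[C:1](=[CH2:9])/[CH:6]=[CH:2]\[N:10]=[CH:8]\C(F)(F)F`. The step drawn here, read from left to right, is a [1,6] shift of hydrogen from a methyl group, cis to the dipole on the far carbon of the vinyl group, to the nitrile carbon of a C-vinyl nitrile ylide, giving a 2-azatriene.

What sits around these atoms? H9 starts on C9, a methyl carbon bound to C1. C1 also carries a second methyl group and is doubly bonded to C6. C6 is joined to C2, the carbon with the formal negative charge, and C2 is joined to N10, the nitrogen with the formal positive charge. N10 is triply bonded to C8, and C8 bears the trifluoromethyl group.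

The drawing changes along the carbon chain as well. C9-C1 rises to a double bond, C6-C2 rises to a double bond, and C1-C6 drops to a single bond, while at the nitrile end N10-C8 drops from a triple to a double bond. The formal charges on C2 and N10 are absent from the product. How far has each of these changes gone at the saddle point, and does the hydrogen leave C9 and arrive at C8 in balance?

Begin with the moving hydrogen. The optimised saddle point has lengths of 1.41 Å for H9-C8 and 1.30 Å for H9-C9 at the transition state. By bond order is meant the Wiberg bond order in the IAO basis, by charge the IAO charge, at B3LYP-D3(BJ)/def2-SVP. H9-C8 has covered 43% of the way to its product bond order at the transition state, and H9-C9 has covered 44% of the way to its product bond order. H9-C9 and H9-C8 are about equally far along at the transition state, with a synchronicity of 0.99 at the transition state.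

And the carbon chain? The same structure carries a C9-C1 bond order of 1.24 at the transition state and a C6-C2 bond order of 1.30, beside a C1-C6 bond order of 1.52. The link drawn single on both sides shows a C2-N10 bond order of 1.44.

What charge does H9 carry on its way between C9 and C8? In the calculation we find H9 with a charge of 0.14 e at the reactant end of the path and H9 with a charge of 0.14 e at the transition state.

Where does this point lie between reactant and product? The transition state is central, and the path runs in one stage.

That leaves the energies. Unless the sentence names something else, read every energy as electronic energy at ωB97M-V/def2-TZVP on geometries from B3LYP-D3(BJ)/def2-SVP in the gas phase and every barrier as measured from the reactant at its lowest located minimum. How high is the climb from the reactant? The calculation gives a barrier of 18.0 kcal/mol at ωB97M-V/def2-TZVP//B3LYP-D3(BJ)/def2-SVP in the gas phase, in electronic energy, above the reactant at its lowest located minimum.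

What does a continuum of solvent do to that height? Going from the gas phase to the SMD (solvation model based on density) continuum model of toluene at B3LYP-D3(BJ)/def2-SVP, in electronic energy, raises the barrier, counted from the reactant at its lowest located minimum, by 1.6 kcal/mol. Going from the gas phase to the SMD (solvation model based on density) continuum model of acetonitrile at B3LYP-D3(BJ)/def2-SVP, in electronic energy, raises the barrier, counted from the reactant at its lowest located minimum, by 2.7 kcal/mol.

Where does the step end? It closes with a reaction energy of -24.8 kcal/mol at ωB97M-V/def2-TZVP//B3LYP-D3(BJ)/def2-SVP in the gas phase, in electronic energy, between the reactant and the product, each at its lowest located minimum.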